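`C/C=C(/C)N[CH:9]=[O:8].[H][H]`

For the addition of dihydrogen across the carbon-oxygen double bond of a formamide, how far apart do the barriers from two kinds of calculation lie, and what is to be allowed for on a next step of the same class? The reacting carbon C9 is a formyl carbon: as drawn it carries one hydrogen, the double-bonded O8 and the amide nitrogen. That nitrogen bears one hydrogen and a butenyl group. The reaction is `C/C=C(/C)N[CH:9]=[O:8].[H][H]>>C/C=C(/C)N[CH2:9][OH:8]`. The class of this step gathers steps that start from two molecules, drawn from a public data set and recomputed alike, in each of which, as here, a carbon-hydrogen bond forms, a hydrogen-oxygen bond forms, a hydrogen-hydrogen bond breaks and a carbon-oxygen double bond becomes a single bond. The sorting looks at the changing bonds and at which of them share an atom, at nothing beyond in the molecules; the members hold up to 9 non-hydrogen atoms. The butenyl carbon on the nitrogen carries a methyl group and a double bond to a carbon with one hydrogen and a methyl group of its own. Dihydrogen brings Ha and Hb, joined by the bond Hb-Ha. That bond breaks. C9-Ha forms at the carbon, O8-Hb forms at the oxygen, and C9-O8 drops to a single bond. At the saddle point, C9, O8, Hb and Ha form a ring of four atoms. The product is `C/C=C(/C)N[CH2:9][OH:8]`: C9 now bears two hydrogens, the nitrogen and a hydroxyl group, whose oxygen is O8. Electronic energies in the gas phase, barriers from the separated molecules; both levels on geometries from B3LYP-D3(BJ)/def2-SVP. This step's barrier is 64.2 kcal/mol at B3LYP-D3(BJ)/def2-SVP and 66.2 kcal/mol at ωB97M-V/def2-TZVP: it moves by +2.0 kcal/mol. The 44 steps of its class computed alike show +2.1 kcal/mol in the median for that change, eight of ten between +0.9 kcal/mol and +3.1 kcal/mol: this step lies inside that span. For a next step computed alike expect the barrier at ωB97M-V/def2-TZVP within 1.2 kcal/mol of its barrier at B3LYP-D3(BJ)/def2-SVP plus the class's median: in the class itself that held for eight of ten or more of the steps. If nothing is added, this step's barrier at B3LYP-D3(BJ)/def2-SVP is 2.0 kcal/mol off the one at ωB97M-V/def2-TZVP; adding the median gives 66.3 kcal/mol and leaves 0.1 kcal/mol: within the allowance. This step belongs to the 44 steps counted.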